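Two bonds have to change hands in `CN(C)C(=O)[C:4]1=[CH:3]CCC[C@H:6]1[N:7]=[N+:9]=[N-:5]>>CN(C)C(=O)[C:4]1=[CH:6]CCC[C@@H:3]1[N:5]=[N+:9]=[N-:7]`: N5-C3 forms and N7-C6 breaks. In the ring, which has six atoms as drawn, C4-C3 drops to a single bond and C6-C4 rises to a double bond. C4 carries the dimethylamide group and sits between the two carbons that trade the azide group.

The step drawn here, read from left to right, is a [3,3]-sigmatropic shift of an allylic azide (Winstein rearrangement). The two sides of this step are mirror images of one molecule, which a drawing without stereo marks does not show: the step is degenerate.

How high is the climb to the saddle point between the two ends? And which of the several numbers for that one saddle point is meant when a chemist says "the barrier"?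

To pin the question down, energies are given in electronic energy at ωB97M-V/def2-TZVP//B3LYP-D3(BJ)/def2-SVP in the gas phase, unless something else is named, and a barrier is counted from the reactant at its lowest located minimum. On that footing, the step faces a 29.1 kcal/mol barrier in electronic energy above the reactant at its lowest located minimum at ωB97M-V/def2-TZVP//B3LYP-D3(BJ)/def2-SVP in the gas phase.

Now keep the saddle point and change what is counted as energy. The vibrations enter next, and the step shows a 28.1 kcal/mol barrier in electronic energy with zero-point energy above the reactant at its lowest located minimum at ωB97M-V/def2-TZVP//B3LYP-D3(BJ)/def2-SVP in the gas phase. The enthalpy of activation is the heat the molecule has to take up at constant pressure to get from the reactant to the saddle point. That quantity appears as a 27.7 kcal/mol barrier in enthalpy above the reactant at its lowest located minimum at ωB97M-V/def2-TZVP//B3LYP-D3(BJ)/def2-SVP in the gas phase. Moving on to the number a planner of reactions tends to ask for, the calculation finds a 29.4 kcal/mol barrier in free energy (harmonic, 1 atm) above the reactant at its lowest located minimum at ωB97M-V/def2-TZVP//B3LYP-D3(BJ)/def2-SVP in the gas phase. The low modes can be handled differently, which brings a 28.9 kcal/mol barrier in free energy (low modes after Grimme, 1 atm) above the reactant at its lowest located minimum at ωB97M-V/def2-TZVP//B3LYP-D3(BJ)/def2-SVP in the gas phase. The standard state is the remaining choice. With the harmonic treatment, it reads as a 29.4 kcal/mol barrier in free energy (harmonic, 1 M) above the reactant at its lowest located minimum at ωB97M-V/def2-TZVP//B3LYP-D3(BJ)/def2-SVP in the gas phase. With the Grimme treatment, the step stands at a 28.9 kcal/mol barrier in free energy (low modes after Grimme, 1 M) above the reactant at its lowest located minimum at ωB97M-V/def2-TZVP//B3LYP-D3(BJ)/def2-SVP in the gas phase.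

Next, leave the structures alone and swap the method used on them. With the saddle point and the minima on both sides kept as optimised at B3LYP-D3(BJ)/def2-SVP, the barrier in electronic energy above the reactant at its lowest located minimum in the gas phase comes to 26.3 kcal/mol at B3LYP-D3(BJ)/def2-SVP, 30.4 kcal/mol at ωB97X-D/6-311+G(d,p), 32.9 kcal/mol at ωB97X-D/def2-SVP and 29.1 kcal/mol at ωB97M-V/def2-TZVP. Two of these methods can be held against the one that made the geometries. Here, set against B3LYP-D3(BJ)/def2-SVP, ωB97X-D/6-311+G(d,p)//B3LYP-D3(BJ)/def2-SVP raises the barrier, counted from the reactant at its lowest located minimum, by 4.1 kcal/mol, both in electronic energy in the gas phase. Likewise, set against B3LYP-D3(BJ)/def2-SVP, ωB97X-D/def2-SVP//B3LYP-D3(BJ)/def2-SVP raises the barrier, counted from the reactant at its lowest located minimum, by 6.6 kcal/mol, both in electronic energy in the gas phase.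

What happens once a solvent surrounds the molecule? Three continuum treatments come last. In the first, going from the gas phase to a conductor-like polarizable continuum model of toluene at B3LYP-D3(BJ)/def2-SVP, in electronic energy, moves the barrier, counted from the reactant at its lowest located minimum, by 0.9 kcal/mol, which counts as about the same. In the second, going from the gas phase to a conductor-like polarizable continuum model of acetonitrile at B3LYP-D3(BJ)/def2-SVP, in electronic energy, lowers the barrier, counted from the reactant at its lowest located minimum, by 1.6 kcal/mol. In the third, going from the gas phase to the SMD (solvation model based on density) continuum model of acetonitrile at B3LYP-D3(BJ)/def2-SVP, in electronic energy, lowers the barrier, counted from the reactant at its lowest located minimum, by 2.0 kcal/mol.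

Where does the step lead? The path shows a reaction energy of 4.6 kcal/mol in electronic energy between the minima at the two ends of the path at ωB97M-V/def2-TZVP//B3LYP-D3(BJ)/def2-SVP in the gas phase. It also shows a reaction energy of 4.9 kcal/mol in electronic energy between the minima at the two ends of the path at B3LYP-D3(BJ)/def2-SVP in the gas phase.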